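The forecaster could see the drawn structures and the bonds that change, and it could see no number of the calculation: no energy, no length and no charge. The step as drawn is `c1(n[c:8](c(C(F)(F)F)cc1)[Cl:9])N1CCN(S(=O)(C[C@]23C(=O)C[C@H](C2(C)C)CC3)=O)CC1.C[S-:1]>>C[S:1][c:8]1nc(N2CCN(S(=O)(=O)C[C@]34C(C[C@H](C3(C)C)CC4)=O)CC2)ccc1C(F)(F)F.[Cl-:9]`. In the substrate, C8 carries the chlorine, and in the methanethiolate the sulfur S1 carries the negative charge. C8-S1 forms and C8-Cl9 breaks. In the product, S1 is bonded to C8, and chloride stands apart as an anion. The piperazine ring, the sulfonyl group and the ketone appear on both sides as drawn. The drawing shows an attack by an anionic nucleophile on an aromatic carbon that carries a halogen.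

From the structures alone, the forecaster reasoned that the ring nitrogen beside C8 would accept negative charge. It expected the trifluoromethyl group on the other neighbouring carbon to stabilise charge in the ring. The forecaster argued that the piperazine nitrogen on the ring would work against both by donating electrons into the same positions, which should make the ring less electrophilic. The forecaster assumed that in the gas phase the anion would be held against polarised hydrogens of the substrate. The forecaster reasoned that part of this binding would be given up at the saddle point, and that this loss and the donation would both add to the barrier. The forecaster expected the carbon-sulfur bond at the transition state to be well formed but stretched relative to an aryl sulfide. It expected C8-Cl9 to be noticeably elongated from a normal aryl length, since charge should be moving onto the leaving chlorine.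

Now the height of the barrier. Both geometries and energies were produced by the neural network potential OrbMol v2. Gas-phase electronic energy is meant, measured from the two partners' complex. For this step the computation returns a barrier of 15.8 kcal/mol. The blind forecast of 16.0 kcal/mol for the barrier turned out 0.2 kcal/mol too high. The step as a whole carries a -33.7 kcal/mol reaction energy, between the path's two minima, with the products together as one complex. The start is one located arrangement of the partners, in one conformer, which need not be the lowest.

The geometry of the saddle point comes next, beginning with the new bond. Charges and Wiberg bond orders were computed with GFN2-xTB. The computed saddle point has C8-S1 with a bond order of 0.47 at the saddle. The product shows C8-S1 measuring 1.76 Å at the product end, and the saddle point shows C8-S1 of length 2.29 Å at the saddle. The guess of 2.15 Å for C8-S1 ended up 0.14 Å too short.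

On the side of the leaving chlorine, the computed saddle point has C8-Cl9 with a bond order of 0.89. The reactant shows a C8-Cl9 length of 1.75 Å at the path's start, and the saddle point shows C8-Cl9 measuring 1.81 Å at the saddle point. The forecast of 2.10 Å for C8-Cl9 was 0.29 Å too long. The potential stands in for ωB97M-V with def2-TZVPD. The energy of the saddle point was lowered by three tenths of a kcal/mol, to agree with DFT on like steps.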